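Which bonds are made and which are broken in `O=[N+]([O-])c1cccc(-c2cnc[c:6]([N:9]=[N+:4]=[N-:7])[n:5]2)c1>>O=[N+]([O-])c1cccc(-c2cnc[c:6]3[n:9][n:4][n:7][n:5]23)c1`? N5-N7 is the bond that forms, and no bond has to break. N5 is a ring nitrogen bonded to C6. The azide chain hangs from C6 and runs through N9 and N4 to N7 at its end. So N7 has to meet N5. That closes a five-membered ring of C6, N9, N4, N7 and N5, fused to the six-membered ring that held N5. C6-N9 gains double-bond character in the product as drawn, while N9-N4 and N4-N7 go from double to aromatic. The carbon on the other side of N5 bears the nitrophenyl group, and that group keeps all its bonds.

As drawn, from left to right, this step is an azide-tetrazole ring closure.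

Now for what I cannot read off the drawing. How high does the saddle point lie? What energy separates the two ends? How far do those numbers differ from level to level?

The saddle point and the minima on both sides were optimised at B3LYP-D3(BJ)/def2-SVP, in gas phase, and every other level here is a single point on those structures. I fix the convention now: unless the sentence names something else, read every energy as electronic energy at B3LYP-D3(BJ)/def2-SVP in the gas phase and every barrier as measured from the reactant at its lowest located minimum.

I begin with the geometry's own level. The calculation gives a 22.1 kcal/mol barrier above the reactant at its lowest located minimum, in electronic energy at B3LYP-D3(BJ)/def2-SVP in the gas phase. For the two ends I write down a reaction energy that comes to 5.3 kcal/mol between the reactant and the product, each at its lowest located minimum, in electronic energy at B3LYP-D3(BJ)/def2-SVP in the gas phase.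

Now I hold the structures and change the level, taking one name after another. The next single point delivers a 19.8 kcal/mol barrier above the reactant at its lowest located minimum, in electronic energy at B3LYP/6-31G(d)//B3LYP-D3(BJ)/def2-SVP in the gas phase. Its partner for the two ends is a reaction energy that comes to 2.4 kcal/mol between the reactant and the product, each at its lowest located minimum, in electronic energy at B3LYP/6-31G(d)//B3LYP-D3(BJ)/def2-SVP in the gas phase. Going from B3LYP-D3(BJ)/def2-SVP to B3LYP/6-31G(d)//B3LYP-D3(BJ)/def2-SVP, in electronic energy in the gas phase, lowers the barrier, counted from the reactant at its lowest located minimum, by 2.3 kcal/mol.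

I move to the neighbouring name and note an 18.8 kcal/mol barrier above the reactant at its lowest located minimum, in electronic energy at B3LYP-D3(BJ)/6-31G(d)//B3LYP-D3(BJ)/def2-SVP in the gas phase. Beside it I note a reaction energy that comes to 1.1 kcal/mol between the reactant and the product, each at its lowest located minimum, in electronic energy at B3LYP-D3(BJ)/6-31G(d)//B3LYP-D3(BJ)/def2-SVP in the gas phase. Going from B3LYP-D3(BJ)/def2-SVP to B3LYP-D3(BJ)/6-31G(d)//B3LYP-D3(BJ)/def2-SVP, in electronic energy in the gas phase, lowers the barrier, counted from the reactant at its lowest located minimum, by 3.3 kcal/mol.

A different name now, on the same structures, brings a 22.2 kcal/mol barrier above the reactant at its lowest located minimum, in electronic energy at M06-2X/6-31G(d)//B3LYP-D3(BJ)/def2-SVP in the gas phase. The two ends then stand at a reaction energy that comes to -1.5 kcal/mol between the reactant and the product, each at its lowest located minimum, in electronic energy at M06-2X/6-31G(d)//B3LYP-D3(BJ)/def2-SVP in the gas phase. Going from B3LYP-D3(BJ)/def2-SVP to M06-2X/6-31G(d)//B3LYP-D3(BJ)/def2-SVP, in electronic energy in the gas phase, moves the barrier, counted from the reactant at its lowest located minimum, by 0.1 kcal/mol: the two values count as about the same.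

Two levels remain, and the first of them yields a 20.8 kcal/mol barrier above the reactant at its lowest located minimum, in electronic energy at PBE0-D3(BJ)/def2-TZVP//B3LYP-D3(BJ)/def2-SVP in the gas phase. With it goes a reaction energy that comes to -0.8 kcal/mol between the reactant and the product, each at its lowest located minimum, in electronic energy at PBE0-D3(BJ)/def2-TZVP//B3LYP-D3(BJ)/def2-SVP in the gas phase. Going from B3LYP-D3(BJ)/def2-SVP to PBE0-D3(BJ)/def2-TZVP//B3LYP-D3(BJ)/def2-SVP, in electronic energy in the gas phase, lowers the barrier, counted from the reactant at its lowest located minimum, by 1.3 kcal/mol.

The final single point gives a 21.3 kcal/mol barrier above the reactant at its lowest located minimum, in electronic energy at ωB97M-V/def2-TZVP//B3LYP-D3(BJ)/def2-SVP in the gas phase. I record a reaction energy that comes to -0.8 kcal/mol between the reactant and the product, each at its lowest located minimum, in electronic energy at ωB97M-V/def2-TZVP//B3LYP-D3(BJ)/def2-SVP in the gas phase for its two ends. Going from B3LYP-D3(BJ)/def2-SVP to ωB97M-V/def2-TZVP//B3LYP-D3(BJ)/def2-SVP, in electronic energy in the gas phase, moves the barrier, counted from the reactant at its lowest located minimum, by 0.8 kcal/mol: the two values count as about the same.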